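At the reactant end of the path, before any bond has started to change, stand the two molecules on the left of this scheme: `C1C[N+:9]([O-:6])=[CH:2]C1.COC[C:1]#[N:7]>>COC[C:1]1=[N:7][C@H:2]2CCC[N:9]2[O:6]1`. As drawn, from left to right, this step is a 1,3-dipolar cycloaddition of a nitrone to a nitrile.

Take the nitrone, `[O-:6][N+:9]1=[CH:2]CCC1`. It is a ring of five atoms: N9, C2 and three methylene carbons. N9 carries a formal positive charge and is joined by a double bond to C2 and by a single bond to O6, which carries the formal negative charge. O6 has no other neighbour. C2 holds one hydrogen and is bonded to a ring methylene group. N9 has a ring methylene group as its third neighbour, so both carbon and nitrogen of the reacting double bond are tied into the same ring.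

The nitrile, `COC[C:1]#[N:7]`, is an open chain. C1 is triple-bonded to N7, and N7 has no other neighbour. On its other side C1 carries a methylene group, and that methylene group bears a methoxy group, so the ether oxygen stands one carbon away from C1.

Now read across to the right-hand side, `COC[C:1]1=[N:7][C@H:2]2CCC[N:9]2[O:6]1`. Two new bonds appear. C2-N7 forms, joining the nitrile nitrogen to the nitrone carbon. O6-C1 forms, joining the nitrone oxygen to the nitrile carbon. C2-N9 drops to a single bond. N7-C1 drops from a triple to a double bond. O6-N9 is drawn as a single bond on both sides. No bond is drawn as breaking, so every atom of both molecules stays in the product. The formal charges on N9 and O6 are gone from the drawn product.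

The new ring runs from C1 through N7, C2, N9 and O6 and back to C1. It shares the bond between C2 and N9 with the old ring, so the product is two fused rings. The methylene group with its methoxy group now hangs on C1, the carbon of the new carbon-nitrogen double bond. C2 keeps its hydrogen and is drawn as a stereocentre with one defined configuration. Between the two ends, at the saddle point, the reacting atoms C1, C2, N7, N9 and O6 form a ring of five atoms.

At B3LYP-D3(BJ)/def2-SVP in the gas phase: electronic energies, counted from the complex of the two partners; a bond's progress is the share made of its change in Wiberg bond order between the path's two ends. This step's barrier is 17.9 kcal/mol and its reaction energy -16.8 kcal/mol. The saddle point in numbers: C2-N7 2.04 Å (bond order 0.39) and O6-C1 1.85 Å (bond order 0.45). The 57 steps of its class, computed alike, have a median of 40% for how far the two forming bonds have come at the saddle point, and eight of ten lie between 36% and 42%; here it is 41% on the mean: this step lies at the upper edge of that span, within a point of its end. Halved at the median of their reaction energies, -16.6 kcal/mol, these steps show a median of 39% at the saddle points of the more downhill half and of 41% in the other half: in this class the bonds have come less far at the saddle points of the more downhill steps; this step is of the more downhill half. Its class beside two others computed alike, in the order of their median reaction energies; each gives that median and the median of how far the bonds have come at the saddle points: a retro-Diels-Alder loss of dinitrogen from the bicyclic adduct of an azine and an alkene, 214 steps: -35.3 kcal/mol, 39%; this step's class, 57 steps: -16.6 kcal/mol, 40%; a retro-hetero-Diels-Alder loss of carbon dioxide from a 3,6-dihydro-2-pyranone to a diene, 494 steps: -0.4 kcal/mol, 53%. Eight of ten or more of the steps of this step's class keep within 4 points of its median; allow for as much on a next step of the class; less far the more downhill that next step is.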